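Two new bonds have to be made in `CO[CH:7]=[C:4]=O.CC(C(C)C)=[C:3]=[O:6]>>CO[C@H:7]1[C:4](=O)[O:6]/[C:3]1=C(/C)C(C)C`: C7-C3 and C4-O6. Neither of the old bonds breaks outright, yet C7-C4 drops to a single bond and C3-O6 drops to a single bond.

As drawn, from left to right, this step is a [2+2] cycloaddition of two ketenes to a 4-alkylidene beta-lactone (the diketene type).

I start with what each partner brings. The left-hand ketene supplies C7, which carries the methoxy group and a hydrogen, and C4, its central carbon with its oxygen attached. The right-hand ketene supplies C3, its central carbon, and O6, its oxygen. The other end of its carbon-carbon double bond carries a methyl and an isopropyl group. In the product, C7, C4, O6 and C3 make up a four-membered ring. C4 keeps its oxygen as a carbonyl group, and C3 keeps its double bond to the carbon with the methyl and isopropyl groups, outside the ring.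

The saddle point between the two sides and the minima on both sides were optimised at B3LYP-D3(BJ)/def2-SVP. Every other level here is a single point on those structures. A synthetic chemist reading a computed barrier has plain questions. How high is it at the level of the geometry? When the same structures go to other levels, by how much does the number shift, and in which direction? What reaction energy goes with the ring?

Unless something else is named, an energy here is an electronic energy at B3LYP-D3(BJ)/def2-SVP in the gas phase, and a barrier is counted from the separated molecules.

The shifts come first, beginning with a second basis set for the same method. Going from B3LYP-D3(BJ)/def2-SVP to B3LYP-D3(BJ)/def2-TZVP//B3LYP-D3(BJ)/def2-SVP, in electronic energy in the gas phase, raises the barrier, counted from the separated molecules, by 2.2 kcal/mol. The next level keeps the basis set and changes the functional. Going from B3LYP-D3(BJ)/def2-SVP to PBE0-D3(BJ)/def2-SVP//B3LYP-D3(BJ)/def2-SVP, in electronic energy in the gas phase, lowers the barrier, counted from the separated molecules, by 1.2 kcal/mol. The last level changes both. Going from B3LYP-D3(BJ)/def2-SVP to M06-2X/6-31G(d)//B3LYP-D3(BJ)/def2-SVP, in electronic energy in the gas phase, raises the barrier, counted from the separated molecules, by 1.7 kcal/mol.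

Now the barriers themselves, in the same order. For the level of the geometry, the calculation gives a barrier of 12.4 kcal/mol in electronic energy above the separated molecules at B3LYP-D3(BJ)/def2-SVP in the gas phase. The second basis set brings a barrier of 14.6 kcal/mol in electronic energy above the separated molecules at B3LYP-D3(BJ)/def2-TZVP//B3LYP-D3(BJ)/def2-SVP in the gas phase. Next in line stands a barrier of 11.2 kcal/mol in electronic energy above the separated molecules at PBE0-D3(BJ)/def2-SVP//B3LYP-D3(BJ)/def2-SVP in the gas phase. The last of the four comes out with a barrier of 14.0 kcal/mol in electronic energy above the separated molecules at M06-2X/6-31G(d)//B3LYP-D3(BJ)/def2-SVP in the gas phase.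

That leaves the two ends of the step, the pair of ketenes on one side and the four-membered ring on the other. The level of the geometry assigns the step a -41.3 kcal/mol reaction energy in electronic energy between the separate, relaxed molecules of the two sides at B3LYP-D3(BJ)/def2-SVP in the gas phase. The second basis set brings a -34.6 kcal/mol reaction energy in electronic energy between the separate, relaxed molecules of the two sides at B3LYP-D3(BJ)/def2-TZVP//B3LYP-D3(BJ)/def2-SVP in the gas phase. Next in line stands a -49.1 kcal/mol reaction energy in electronic energy between the separate, relaxed molecules of the two sides at PBE0-D3(BJ)/def2-SVP//B3LYP-D3(BJ)/def2-SVP in the gas phase. The last of the four comes out with a -46.8 kcal/mol reaction energy in electronic energy between the separate, relaxed molecules of the two sides at M06-2X/6-31G(d)//B3LYP-D3(BJ)/def2-SVP in the gas phase. Outside that comparison, ωB97M-V/def2-TZVP, which benchmarks usually find more accurate, gives this step a reaction energy of -41.8 kcal/mol on the same geometries. ωB97M-V/def2-TZVP also gives this step a barrier of 15.8 kcal/mol, though there it is not clearly the better level.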